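The ring of reacting atoms at the saddle point of `N#CC[C:8](CC#N)=[S+:5][O-:6].CC[C:9]#[C:3]C>>CC[C:9]1=[C:3](C)[C:8](CC#N)(CC#N)[S:5][O:6]1` has five members: C8, S5 and O6 from one partner, C3 and C9 from the other. The partner `N#CC[C:8](CC#N)=[S+:5][O-:6]` supplies a chain of three atoms. C8 is doubly bonded to S5, S5 is singly bonded to O6, S5 carries a formal positive charge and O6 a formal negative one. C8 also bears two cyanomethyl groups, and their cyano groups lie outside the bonds that change. The partner `C[C:3]#[C:9]CC` supplies the other two atoms: C3 and C9 share a triple bond, C3 bears a methyl group and C9 an ethyl group. The two ends of the triple bond differ, and the product as drawn tells which end meets which end of the chain: C3 is joined to C8, and C9 to O6. Two bonds form, C8-C3 and O6-C9. C8-S5 drops to a single bond. C3-C9, triple in the alkyne, is a double bond in the product. The product `CC[C:9]1=[C:3](C)[C:8](CC#N)(CC#N)[S:5][O:6]1` is a five-membered ring that runs C8, S5, O6, C9, C3 and closes back on C8. C8 there has four neighbours, S5, C3 and the two cyanomethyl groups, where it had three in the partner; O6 has two neighbours, S5 and C9, where it had one. S5 and O6 bear no formal charge in the product. No bond to hydrogen changes and no atom leaves, so the product holds every atom of both partners.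

Energies are electronic, at B3LYP-D3(BJ)/def2-SVP; the barrier is counted from the complex of the two partners; each number in a solvent rests on single points at the gas-phase geometries and is set against the gas phase; 0.5 kcal/mol or less counts as about the same. The calculation gives the step a barrier of 20.5 kcal/mol in the gas phase. In acetonitrile the conductor-like model raises the barrier by 1.8 kcal/mol and SMD raises it by 2.1 kcal/mol. In toluene the conductor-like model raises the barrier by 0.9 kcal/mol and SMD raises it by 0.9 kcal/mol. Of the two solvents in the conductor-like model, acetonitrile gives the higher barrier, by 0.9 kcal/mol. Charges are IAO charges. The labelled atoms are C8, S5 and O6 of the three-atom chain and C3 and C9 of the triple bond: at them C8-C3 and O6-C9 form, C8-S5 drops to a single bond, C3-C9 is triple in the alkyne and double in the product, and S5-O6 is drawn single on both sides. The labelled atoms bear 0.37 e less charge, whatever its sign, at the transition state than at the reactant end of the path. Of every 100 steps computed alike whose labelled atoms bear over 0.10 e less charge, signs aside, at the transition state, acetonitrile in the conductor-like model lowers the barrier in 30, leaves it about the same in 35 and raises it in 35: this step is one of the 35 with the higher barrier; in SMD acetonitrile raises this step's barrier. A basis as small as def2-SVP describes oxidised sulfur poorly. This step's gas-phase barrier is better taken from ωB97M-V/def2-TZVP, which on the same geometries gives 28.1 kcal/mol.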